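Question: for the step `C=[C:1]1C[CH:5]1[NH:3][N:7]=[O:6]>>C=[C:1]1C[CH-:5][NH+:3]=[N:7][O:6]1`, how high is the barrier, how long are the two reacting bonds at the saddle point, and where along the path does the transition state lie?

The forecaster pictured a ring expansion on seeing the structures. The reactant `C=[C:1]1C[CH:5]1[NH:3][N:7]=[O:6]` carries a three-membered carbon ring with an exocyclic methylene group on C1 and a nitrosoamino group on C5. The product `C=[C:1]1C[CH-:5][NH+:3]=[N:7][O:6]1` is drawn as a six-membered ring with a formal negative charge on C5 and a formal positive charge on N3. To get from one drawing to the other, C1-O6 forms and C5-C1 breaks.

The forecaster reasoned that the electrons of the ring bond would stay on C5. It thought that C1 would turn electron-poor and would be captured by the nitroso oxygen. The forecaster argued, mistakenly, that the methylene group should lend C1 the character of an allyl cation as the ring bond stretches, and that this should soften the cost of opening the ring; C1 is itself a carbon of the double bond, so a cation there would be vinylic, not allylic. The forecaster judged the product, with its separated charges and no solvent around it, to be poorly stabilised. A transition state close to the product was therefore expected, with the ring bond stretched a long way and the oxygen still some distance from C1. The forecaster concluded that the build-up of charge should make the barrier a high one, tempered by the supposed allylic help.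

Now the calculation, beginning with the geometry. The ring bond starts as C5-C1 measuring 1.47 Å at the reactant end of the path. In the optimised saddle point it appears as C5-C1 measuring 1.72 Å at the transition state. On this distance, the forecast of 2.25 Å for C5-C1 was 0.53 Å too long. The other reacting bond is the one from the oxygen to C1. The saddle point has C1-O6 measuring 1.63 Å, and the closed ring ends with C1-O6 measuring 1.37 Å at the product end of the path. The blind forecast of 2.05 Å for C1-O6 at the transition state was 0.42 Å too long. The stationary point carries a single imaginary frequency of 644i cm-1. Within that mode, C1-O6 makes up 55% of the stretching of the two forming and breaking bonds in the imaginary mode.

The energy comes next, and it needs its convention: barriers are counted from the minimum at the reactant end of the path; unless something else is named they are given in electronic energy, in the gas phase, at ωB97M-V/def2-TZVP//B3LYP-D3(BJ)/def2-SVP. The climb from `C=C1CC1NN=O` comes out as a 38.1 kcal/mol barrier in electronic energy above the minimum at the reactant end of the path at ωB97M-V/def2-TZVP//B3LYP-D3(BJ)/def2-SVP in the gas phase. As to its height, the blind forecast of 39.0 kcal/mol for the barrier in electronic energy above the minimum at the reactant end of the path at ωB97M-V/def2-TZVP//B3LYP-D3(BJ)/def2-SVP in the gas phase was 0.9 kcal/mol too high, which counts as a hit.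

What remains is the place of the transition state on the path, which is read from bond orders. A word on definitions: the charges are IAO charges and the bond orders are of Wiberg's kind, in the IAO basis, at B3LYP-D3(BJ)/def2-SVP. The computed structure shows C1-O6 with a bond order of 0.65 at the transition state and C5-C1 with a bond order of 0.62. Taken bond by bond, C1-O6 has made 63% of its change in bond order, while C5-C1 has made 37% of its change in bond order. Over the pair, the two forming and breaking bonds have made 50% of their change in bond order on average. Regarding the position, the blind forecast that the transition state would be late does not hold: the transition state is central.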